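`C[C:3]#[N+:6][N-:9][C:7](c1cccc(C#N)c1)=[O:1]`

A methyl group sits on C3 and a phenyl ring on C7 in the step as drawn, `C[C:3]#[N+:6][N-:9][C:7](c1cccc(C#N)c1)=[O:1]>>C[c:3]1[n:6][n:9][c:7](-c2cccc(C#N)c2)[o:1]1`. The step drawn here, read from left to right, is a ring closure of an N-acyl nitrile imine to a 1,3,4-oxadiazole. The phenyl ring carries a cyano group meta to the ring carbon bonded to C7, and both that ring and its cyano group are drawn alike on the two sides of the arrow. The reactant has an open chain of five atoms, running C3, N6, N9, C7, O1. C3 stands at one end of the chain: it bears the methyl group and is joined to N6 by a triple bond. N6 carries a formal positive charge and N9 a formal negative charge. N9 is joined to C7 by a single bond. C7 is a carbonyl carbon: it bears the phenyl ring and is joined by a double bond to O1, the other end of the chain. The two ends of the chain are the atoms that meet. C3-O1 forms, and it is the one bond of the step that is new; as drawn, none breaks. Three further bonds change in order, read here with the product written in alternating single and double bonds. C7-O1 drops to a single bond. N9-C7 rises to a double bond. C3-N6 drops from a triple bond to a double bond. The product is a neutral five-membered ring of two carbons, two nitrogens and one oxygen, with no formal charges. In it, O1 links C3 and C7, C3 now bears the methyl group, and C7 the phenyl ring. On geometries from B3LYP-D3(BJ)/def2-SVP throughout: electronic energies in the gas phase, with barriers from the reactant at its lowest located minimum. 7.3 kcal/mol at B3LYP-D3(BJ)/def2-SVP, 6.6 kcal/mol at B3LYP-D3(BJ)/def2-TZVP: this step's barrier moves by -0.7 kcal/mol between the two. In its class, 97 steps computed alike, the same change comes to -0.2 kcal/mol in the median and to between -0.9 kcal/mol and -0.1 kcal/mol in eight of ten: this step lies inside that span. Between B3LYP-D3(BJ)/def2-SVP and B3LYP-D3(BJ)/def2-TZVP the class's median move is small, -0.2 kcal/mol: on a next step of this class computed alike it is the allowance that counts: 0.7 kcal/mol around the barrier at B3LYP-D3(BJ)/def2-SVP with the median added, as in eight of ten or more of these steps. On this step itself 7.3 kcal/mol with the median added gives 7.1 kcal/mol, 0.5 kcal/mol from the 6.6 kcal/mol at B3LYP-D3(BJ)/def2-TZVP: within that allowance; taken as it is, the barrier at B3LYP-D3(BJ)/def2-SVP misses that at B3LYP-D3(BJ)/def2-TZVP by 0.7 kcal/mol; this step is itself among the 97 steps counted.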